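What could the forecaster see, and what stayed out of its sight? The drawing of the step labels every reacting atom: `C[N-:9][N+:4]#[C:1]c1ccccc1.OC[C:3]#[CH:2]>>C[n:9]1[n:4][c:1](-c2ccccc2)[c:3](CO)[cH:2]1`. As drawn, from left to right, this step is a 1,3-dipolar cycloaddition of a nitrile imine to an alkyne. Partner A is `C[N-:9][N+:4]#[C:1]c1ccccc1`, which bears C1, N4 and N9, and partner B is `[CH:2]#[C:3]CO`, which bears C2 and C3. In partner A, C1 carries the phenyl ring, N4 stands in the middle and N9 carries the methyl group. In partner B, C3 carries the hydroxymethyl group and C2 is the terminal carbon of the triple bond. Two bonds form, C1-C3 and N9-C2, and a ring of five atoms closes. All of that can be read off the structures. And what stays hidden in such a drawing? Every energy, every distance and every charge.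

So what could be reasoned from the structures alone? The forecaster reasoned that both linear partners would have to bend, at some cost in energy. The forecaster thought that the hydroxymethyl group would activate the alkyne weakly. The forecaster argued that the phenyl ring on C1 should stabilise partner A slightly, and that this should raise the barrier as well. The forecaster reasoned that C1 would be the more electrophilic end of partner A. It judged, probably mistakenly, that C3 would be the more electron-rich carbon of the triple bond; in such an alkyne that is usually the terminal carbon, C2. It concluded that the C1-C3 contact should be the more advanced of the two. The forecaster expected a transition state that comes early, with both forming bonds still long. It expected the carbon-carbon distance to be the shorter of the two. The forecaster guessed a figure for the barrier and a distance for each forming bond.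

How high is the climb from the complex, then? Before any height can be named, the terms need fixing: unless something else is named, an energy here is an electronic energy at ωB97M-V/def2-TZVP on geometries from B3LYP-D3(BJ)/def2-SVP in the gas phase and a barrier is counted from the complex of the two partners. Level after level on the same structures (the saddle point and the minima on both sides, from B3LYP-D3(BJ)/def2-SVP), the barrier in electronic energy above the complex of the two partners in the gas phase reads 7.1 kcal/mol at B3LYP-D3(BJ)/def2-SVP, 8.5 kcal/mol at B3LYP/6-31G(d), 6.5 kcal/mol at PBE0-D3(BJ)/def2-SVP, 9.5 kcal/mol at ωB97X-D/6-311+G(d,p) and 9.1 kcal/mol at ωB97M-V/def2-TZVP. The blind forecast of 13.0 kcal/mol for the barrier in electronic energy above the complex of the two partners at ωB97M-V/def2-TZVP//B3LYP-D3(BJ)/def2-SVP in the gas phase was 3.9 kcal/mol too high. And what lies beyond the saddle point? The far end of the path brings a reaction energy of -110.8 kcal/mol in electronic energy between the minima at the two ends of the path at ωB97M-V/def2-TZVP//B3LYP-D3(BJ)/def2-SVP in the gas phase.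

Next, how close have the reacting atoms come at the saddle point? For the carbon-carbon contact, the optimised structure has a C1-C3 distance of 2.41 Å at the transition state. The forecast of 2.25 Å for C1-C3 was 0.16 Å too short. The saddle point also shows an N9-C2 distance of 2.34 Å. The forecast of 2.55 Å for N9-C2 was 0.21 Å too long. The finished ring has a C1-C3 distance of 1.43 Å at the product end of the path and an N9-C2 distance of 1.36 Å.

How much bonding stands behind those distances? For that measure, the bond orders are of Wiberg's kind, in the IAO basis and the charges are IAO charges, at B3LYP-D3(BJ)/def2-SVP. The two forming bonds come with C1-C3 with a bond order of 0.20 at the transition state and N9-C2 with a bond order of 0.21. Among the bonds already present, the structure has N4-N9 with a bond order of 1.48, C1-N4 with a bond order of 2.03 and C3-C2 with a bond order of 2.63.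

How do the frontier orbitals of the partners face each other? The separate partners offer a gap of 6.2 eV from the HOMO of partner A to the LUMO of partner B at B3LYP-D3(BJ)/def2-SVP and a gap of 6.0 eV from the HOMO of partner B to the LUMO of partner A at B3LYP-D3(BJ)/def2-SVP. What passes between them at the saddle point? Partner A has given up 0.07 e of charge at the transition state, and partner B has taken up 0.07 e of charge at the transition state.

Do the bonds change in separate steps? Along the path the bonds change in one stage, and along the path N9-C2 and C1-C3 change together. How far along is each forming bond? C1-C3 has covered 15% of the way to its product bond order at the transition state, and N9-C2 has covered 16% of the way to its product bond order. On average the two forming bonds stand at 15% of their change in bond order. The blind forecast that the transition state would be early holds: the transition state is early.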